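`C/[C:9](=[N:2]\O)[C@H:7](N)[C:6]#N`

Four atoms, C6, C7, C9 and N2, make up the ring of reacting atoms at the saddle point of the step `C/[C:9](=[N:2]\O)[C@H:7](N)[C:6]#N>>C/[C:9]([N:2](O)[C:6]#N)=[CH:7]\N`. In this step a carbon-nitrogen bond forms, a carbon-carbon bond breaks, a carbon-carbon single bond becomes a double bond and a carbon-nitrogen double bond becomes a single bond; the steps of its class, steps that start from one molecule, taken from a public data set and computed anew, all share this pattern of bonds between the same elements. The class takes in which changing bonds share an atom and leaves out all else in a structure; in size the members go up to 10 non-hydrogen atoms.

The reactant is an open-chain molecule that holds an oxime and a nitrile. C9 carries a methyl group and a double bond to N2, and N2 carries a hydroxyl group. C9 is joined by a single bond to C7, the stereocentre, which bears one hydrogen, an amino group and a cyano group whose carbon is C6. N2 and C6 stand three bonds apart in the drawing, through C9 and C7. In the step C7-C6 breaks, and N2-C6 forms as a new bond. C7-C9 rises to a double bond, and C9-N2 drops to a single bond. In the product N2 bears the hydroxyl group, the cyano group and C9; C7 is an alkene carbon with its hydrogen and amino group, and the stereocentre of the reactant is gone.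

The two barriers are taken from the minimum at the reactant end of the path; one level serves throughout, B3LYP-D3(BJ)/def2-SVP in the gas phase, for geometries and harmonic frequencies too; in this class one molecule passes through the saddle point. The energy that vibrations keep at absolute zero, the zero-point energy, differs between starting point and saddle point: that difference is added to the electronic barrier. This step's barrier: 63.0 kcal/mol in electronic energy, 60.9 kcal/mol with zero-point energy; the correction is -2.1 kcal/mol. In the 281 steps counted for this class the median correction is -2.1 kcal/mol, four in five from -3.2 kcal/mol to -1.4 kcal/mol; this step's correction lies inside that range. With 2.1 kcal/mol taken off, the electronic barrier met the barrier with zero-point energy within 1.1 kcal/mol in at least four of five counted steps; the same serves for a further step of the class. Applied here the rule yields 60.9 kcal/mol, the calculation 60.9 kcal/mol; that leaves 0.0 kcal/mol, which is inside the margin.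

How often such an estimate holds was counted on some computed cases of the class; for further cases it may hold less often.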